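Exam question: for the step `C=CC[N+:9](=[CH2:3])[O-:4].C1C[CH:8]=[CH:5]O1>>C=CC[N:9]1[CH2:3][C@@H:5]2OCC[C@@H:8]2[O:4]1`, how high is the barrier at each level of theory named below, and what reaction energy belongs to it?

The ring of atoms in which the bonds change holds C3, N9, O4, C8 and C5; at the saddle point these reacting atoms form a ring of five atoms, and its shape is endo, with the rest of the alkene's ring, the ring that holds C5 and C8, pointing to the side of N9, the dipole's middle atom. As drawn, from left to right, this step is a 1,3-dipolar cycloaddition of a nitrone to an alkene. On the left stands `C=CC[N+:9](=[CH2:3])[O-:4]`: N9 bears the formal positive charge, O4 the formal negative charge, and C3 is a methylene end double-bonded to N9. The partner `C1C[CH:8]=[CH:5]O1` brings the double bond between C5 and C8, and C5 carries the ring oxygen. Two bonds form, C3-C5 and O4-C8. C3-N9 drops to a single bond, and C5-C8 drops to a single bond. The product `C=CC[N:9]1[CH2:3][C@@H:5]2OCC[C@@H:8]2[O:4]1` holds two rings that share C5-C8.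

Two things are open. How high is the barrier at the level where the structures were found? And what does each other level give for this same saddle point?

The saddle point and the minima on both sides were optimised at B3LYP-D3(BJ)/def2-SVP, and every other level here is a single point on those geometries. What follows is electronic energy at B3LYP-D3(BJ)/def2-SVP in the gas phase, with each barrier counted from the separated molecules, wherever nothing else is named. The climb from the separated molecules comes out as a barrier of 10.8 kcal/mol in electronic energy above the separated molecules at B3LYP-D3(BJ)/def2-SVP in the gas phase. The whole step, from one side of the arrow to the other, has a reaction energy of -35.0 kcal/mol in electronic energy between the separate, relaxed molecules of the two sides at B3LYP-D3(BJ)/def2-SVP in the gas phase.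

Now the single points, level by level. The first of them shows a barrier of 18.6 kcal/mol in electronic energy above the separated molecules at B3LYP/def2-SVP//B3LYP-D3(BJ)/def2-SVP in the gas phase. For the whole step it shows a reaction energy of -28.2 kcal/mol in electronic energy between the separate, relaxed molecules of the two sides at B3LYP/def2-SVP//B3LYP-D3(BJ)/def2-SVP in the gas phase. The dispersion term has a number of its own. At B3LYP-D3(BJ)/def2-SVP, in electronic energy, the D3(BJ) dispersion term lowers the barrier, counted from the separated molecules, by 7.8 kcal/mol.

What does the next level make of the saddle point? On those geometries the calculation shows a barrier of 14.1 kcal/mol in electronic energy above the separated molecules at PBE0-D3(BJ)/def2-TZVP//B3LYP-D3(BJ)/def2-SVP in the gas phase, and the whole step has a reaction energy of -35.9 kcal/mol in electronic energy between the separate, relaxed molecules of the two sides at PBE0-D3(BJ)/def2-TZVP//B3LYP-D3(BJ)/def2-SVP in the gas phase. With B3LYP-D3(BJ)/def2-SVP as the reference, PBE0-D3(BJ)/def2-TZVP//B3LYP-D3(BJ)/def2-SVP gives a barrier, counted from the separated molecules, that is 3.3 kcal/mol higher, in electronic energy in the gas phase.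

And the level after it? The calculation arrives at a barrier of 13.5 kcal/mol in electronic energy above the separated molecules at M06-2X/6-31G(d)//B3LYP-D3(BJ)/def2-SVP in the gas phase, and the whole step has a reaction energy of -44.5 kcal/mol in electronic energy between the separate, relaxed molecules of the two sides at M06-2X/6-31G(d)//B3LYP-D3(BJ)/def2-SVP in the gas phase. With B3LYP-D3(BJ)/def2-SVP as the reference, M06-2X/6-31G(d)//B3LYP-D3(BJ)/def2-SVP gives a barrier, counted from the separated molecules, that is 2.7 kcal/mol higher, in electronic energy in the gas phase.

Two range-separated levels remain. One of them shows a barrier of 16.3 kcal/mol in electronic energy above the separated molecules at ωB97X-D/6-311+G(d,p)//B3LYP-D3(BJ)/def2-SVP in the gas phase, with a reaction energy of -36.0 kcal/mol in electronic energy between the separate, relaxed molecules of the two sides at ωB97X-D/6-311+G(d,p)//B3LYP-D3(BJ)/def2-SVP in the gas phase for the whole step. With B3LYP-D3(BJ)/def2-SVP as the reference, ωB97X-D/6-311+G(d,p)//B3LYP-D3(BJ)/def2-SVP gives a barrier, counted from the separated molecules, that is 5.5 kcal/mol higher, in electronic energy in the gas phase.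

On those same geometries the last level shows a barrier of 17.1 kcal/mol in electronic energy above the separated molecules at ωB97M-V/def2-TZVP//B3LYP-D3(BJ)/def2-SVP in the gas phase, with a reaction energy of -38.0 kcal/mol in electronic energy between the separate, relaxed molecules of the two sides at ωB97M-V/def2-TZVP//B3LYP-D3(BJ)/def2-SVP in the gas phase for the whole step. With B3LYP-D3(BJ)/def2-SVP as the reference, ωB97M-V/def2-TZVP//B3LYP-D3(BJ)/def2-SVP gives a barrier, counted from the separated molecules, that is 6.3 kcal/mol higher, in electronic energy in the gas phase.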